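`[CH:9]#[N+:6][O-:2].c1coc([C:4]#[N:7])n1>>c1coc(-[c:4]2[o:2][n:6][cH:9][n:7]2)n1`

`C=C[C:9]#[N+:6][O-:2].c1coc([C:4]#[N:7])n1>>C=C[c:9]1[n:6][o:2][c:4](-c2ncco2)[n:7]1`

As drawn, from left to right, either reaction is a 1,3-dipolar cycloaddition of a nitrile oxide to a cyano group.

Both reactions share one partner, an oxazole that carries a cyano group on the ring carbon between its oxygen and nitrogen atoms. C4 is the cyano carbon and N7 the cyano nitrogen. Both also share the three-atom unit of the nitrile oxide: C9 is triply bonded to N6, which bears the formal positive charge, and N6 is bonded to O2, which bears the formal negative charge. Two bonds form in each reaction, C9-N7 and O2-C4, and as drawn no bond breaks. C9-N6 and N7-C4, drawn triple in the reactants, stand as bonds of a new ring in the products. The one group that differs stands on C9: a hydrogen atom in the hydrogen member, a vinyl group in the vinyl member. It sits directly on an atom that takes on a new bond, and the two carbons of the vinyl group lie outside the new ring. Each product is an oxadiazole, its five ring atoms running C4, O2, N6, C9, N7 and back to C4, with the oxazole ring attached at C4 and the varied group kept on C9.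

A barrier means, for both members, the height above the separated molecules; every barrier below is an electronic energy in the gas phase; one set of geometries, from B3LYP-D3(BJ)/def2-SVP, serves both levels; no lower barrier is named where the two lie within 1.0 kcal/mol.

The hydrogen member comes to a barrier of 12.6 kcal/mol at B3LYP-D3(BJ)/def2-SVP, the vinyl member to one of 9.1 kcal/mol: the two lie 3.5 kcal/mol apart, and the vinyl member has the lower barrier.

The hydrogen member's barrier stands at 15.9 kcal/mol and the vinyl member's at 12.3 kcal/mol at ωB97M-V/def2-TZVP: the vinyl member has the lower one, by 3.6 kcal/mol.

Between B3LYP-D3(BJ)/def2-SVP and ωB97M-V/def2-TZVP the two barriers move by +3.3 kcal/mol (the hydrogen member) and +3.2 kcal/mol (the vinyl member); taken as the vinyl member's barrier less the hydrogen member's, the gap is -3.5 kcal/mol at B3LYP-D3(BJ)/def2-SVP and -3.6 kcal/mol at ωB97M-V/def2-TZVP, a move of 0.1 kcal/mol.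

With 60 pairs of 45 reactions of this class counted, the median size of a barrier's move is 3.9 kcal/mol, that of a gap's move 0.3 kcal/mol; 0.6 kcal/mol or less holds for eight of ten gaps; among the 44 pairs with a called gap at B3LYP-D3(BJ)/def2-SVP the order is the same at ωB97M-V/def2-TZVP for 40, the other way round for none and too close to call for 4; this pair is among those counted.

With a further pair of the class in view, carry the gap over from B3LYP-D3(BJ)/def2-SVP to ωB97M-V/def2-TZVP unchanged and allow 0.6 kcal/mol, which covers eight cases of ten; a barrier by itself moves by 3.9 kcal/mol in the median, at least twice as far as a gap (0.3 kcal/mol); none of these numbers says how accurate either level is.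

This pair's own move of the gap, 0.1 kcal/mol, lies within the 0.6 kcal/mol of eight in ten; and the order stands: the lower barrier is the vinyl member's at B3LYP-D3(BJ)/def2-SVP and at ωB97M-V/def2-TZVP.

How often such an estimate holds was counted on some computed cases of the class; for further cases it may hold less often.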